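On seeing `[N-:5]=[N+:6]=[O:2].CC(C)(C)O[C:9](C)=[CH2:3]>>CC(C)(C)O[C@:9]1(C)[O:2][N:6]=[N:5][CH2:3]1`, the forecaster thought of how each molecule would be polarized. The step drawn here, read from left to right, is a 1,3-dipolar cycloaddition of nitrous oxide to an alkene. Partner A is `[N-:5]=[N+:6]=[O:2]`, which bears O2, N5 and N6, and partner B is `[CH2:3]=[C:9](C)OC(C)(C)C`, which bears C3 and C9.

What do the drawn structures settle? Two bonds form, O2-C9 and N5-C3, and the product is a ring of five atoms holding O2, N6, N5, C3 and C9. C9 carries the tert-butoxy group and a methyl group, and C3 is the methylene end of the double bond. In the drawing, C9-C3 and O2-N6 each drop to a single bond.

Which end should move sooner? In the forecaster's view, the tert-butoxy group on C9 would push electron density onto C3. C9 would then be the carbon able to bear positive charge. Partner A was thought to be polarized the other way, with N5 as its electrophilic end and O2 as its nucleophilic end. The forecaster concluded that N5 should pair with C3 and O2 with C9. The forecaster expected N5-C3 to be fairly advanced at the transition state and O2-C9 to be still long.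

How hard should the climb be? The forecaster judged partner A a reluctant partner for this kind of step. It reasoned that partner A would be very stable and that its frontier orbitals would lie low. The tert-butoxy group should narrow the orbital gap, but the forecaster reasoned that the climb would stay a hard one.

Where on the path should the transition state fall? Bond formation at N5 and reorganization of the three-atom chain should place it in the middle, neither early nor late.

What does the saddle point look like? The optimised structure has a single imaginary frequency of 444i cm-1. On the nitrogen side, the calculation finds N5-C3 measuring 1.96 Å at the transition state; the forecast of 2.15 Å for N5-C3 is 0.19 Å longer than the calculated value. The oxygen side comes with O2-C9 measuring 2.29 Å; the forecast of 2.55 Å for O2-C9 is 0.26 Å longer than the calculated value. The ring then closes with O2-C9 measuring 1.46 Å at the product end of the path and N5-C3 measuring 1.46 Å.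

How far have the bonds come? The charges are IAO charges and the bond orders are of Wiberg's kind, in the IAO basis, at B3LYP-D3(BJ)/def2-SVP. The two new bonds show an N5-C3 bond order of 0.48 at the transition state and an O2-C9 bond order of 0.21. The bonds already present in the partners carry an O2-N6 bond order of 1.38, an N5-N6 bond order of 2.04 and a C9-C3 bond order of 1.38. N5-C3 has covered 48% of the way to its product bond order, and O2-C9 has covered 24% of the way to its product bond order. On average the two forming bonds stand at 36% of their change in bond order. The blind forecast that the transition state would be central does not hold: this is an early transition state.

How does the motion run through the saddle point? Along the path the bonds change in one stage. Along the path O2-C9 lags behind N5-C3, with a synchronicity of 0.67 at the transition state. N5-C3 makes up 73% of the stretching of the two forming bonds in the imaginary mode.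

How much charge passes between the molecules? Partner B has given up 0.28 e of charge at the transition state, and partner A has taken up 0.28 e of charge at the transition state.

What does all this cost in energy? Unless something else is named, an energy here is an electronic energy at ωB97M-V/def2-TZVP on geometries from B3LYP-D3(BJ)/def2-SVP in the gas phase and a barrier is counted from the complex of the two partners. The 36.5 kcal/mol of electronic energy to distort partner A, the 8.9 kcal/mol of electronic energy to distort partner B and the electronic interaction energy of -24.7 kcal/mol between them add up to the barrier of 20.7 kcal/mol in electronic energy above the separated molecules at B3LYP-D3(BJ)/def2-SVP in the gas phase. For the step from end to end, the calculation has a reaction energy that comes to -8.9 kcal/mol between the minima at the two ends of the path, in electronic energy at ωB97M-V/def2-TZVP//B3LYP-D3(BJ)/def2-SVP in the gas phase. The climb itself comes out as a barrier that comes to 30.8 kcal/mol above the complex of the two partners, in electronic energy at ωB97M-V/def2-TZVP//B3LYP-D3(BJ)/def2-SVP in the gas phase. The blind forecast of 24.0 kcal/mol for the barrier in electronic energy above the complex of the two partners at ωB97M-V/def2-TZVP//B3LYP-D3(BJ)/def2-SVP in the gas phase lies 6.8 kcal/mol under the calculated value.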